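Notes to self, one pair, one change. In `Fc1ccccc1[C:5]#[N+:7][O-:4]` the ortho-fluorophenyl ring sits on C5, and C5 is bonded to N7, which carries O4. The alkyne `C[C:9]#[CH:6]` has a hydrogen on C6 and a methyl group on C9. As drawn, the methyl member runs `Fc1ccccc1[C:5]#[N+:7][O-:4].C[C:9]#[CH:6]>>C[c:9]1[o:4][n:7][c:5](-c2ccccc2F)[cH:6]1`. Two bonds form, C5-C6 and O4-C9, and the product is a five-membered ring. The other member swaps the methyl group for a trifluoromethyl group, giving `FC(F)(F)[C:9]#[CH:6]` as the alkyne, with the dipole untouched. The varied group therefore sits directly on C9, an atom that gains a bond, and C6 is the atom next to it.

The forecaster reasoned that the occupied orbital of the dipole would mainly interact with the empty orbital of the alkyne. A trifluoromethyl group should pull that empty orbital down and should polarise the triple bond toward a more electrophilic C6, the carbon that C5 arrives at. A methyl group should do the opposite and weaken that main interaction. The forecaster concluded that the trifluoromethyl alkyne would have the lower barrier, and it judged how wide the gap would be.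

Convention for everything below: the level is ωB97M-V/def2-TZVP//B3LYP-D3(BJ)/def2-SVP in the gas phase, the energies are given in electronic energy and a barrier is counted from the separated molecules, unless something else is named. As to the order of the two barriers, the blind forecast that the trifluoromethyl member would have the lower barrier holds: the barrier in electronic energy above the separated molecules at ωB97M-V/def2-TZVP//B3LYP-D3(BJ)/def2-SVP in the gas phase for the trifluoromethyl member, 12.7 kcal/mol, is lower than that for the methyl member, 14.8 kcal/mol. The blind forecast of 3.0 kcal/mol for the gap by which the trifluoromethyl member would lie below the other, both barriers taken in electronic energy above the separated molecules at ωB97M-V/def2-TZVP//B3LYP-D3(BJ)/def2-SVP in the gas phase, came out 0.9 kcal/mol too large, which counts as a hit. In the calculation, the barrier in electronic energy above the separated molecules at ωB97M-V/def2-TZVP//B3LYP-D3(BJ)/def2-SVP in the gas phase of the methyl member lies 2.1 kcal/mol above that of the trifluoromethyl member.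

Now the two transition states. By bond order is meant the Wiberg bond order in the IAO basis, by charge the IAO charge, at B3LYP-D3(BJ)/def2-SVP. The transition state is early in both members, and the two members are about the same in the mean share of their change in bond order that the two forming bonds have made and the charge on C5, all at the transition state.

Start at the atom that carries the change. At C9, the charge on C9 at the transition state of the methyl member, 0.03 e, is more positive than that at the transition state of the trifluoromethyl member, -0.07 e. Across the triple bond, at C6, the charge on C6 at the transition state of the methyl member, -0.26 e, is more negative than that at the transition state of the trifluoromethyl member, -0.18 e. How evenly do the two forming bonds move? The synchronicity at the transition state of the trifluoromethyl member, 0.87, is larger than that at the transition state of the methyl member, 0.81. At the end of the step, the reaction energy in electronic energy between the separate, relaxed molecules of the two sides at ωB97M-V/def2-TZVP//B3LYP-D3(BJ)/def2-SVP in the gas phase for the trifluoromethyl member, -87.3 kcal/mol, is lower than that for the methyl member, -86.1 kcal/mol. For comparison with the barriers above, the barrier in electronic energy above the separated molecules at B3LYP-D3(BJ)/def2-SVP in the gas phase for the methyl member, 10.9 kcal/mol, is higher than that for the trifluoromethyl member, 8.3 kcal/mol.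

One reacting atom is still open, the oxygen of the forming O4-C9 bond. For this atom, the charge on O4 at the transition state of the trifluoromethyl member, -0.27 e, is more positive than that at the transition state of the methyl member, -0.32 e. Does the charge on O4 at the transition state go along with the barrier here?

In this pair the lower barrier in electronic energy above the separated molecules at ωB97M-V/def2-TZVP//B3LYP-D3(BJ)/def2-SVP in the gas phase goes with the less negative charge on O4 at the transition state.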